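`O=[C:1]([CH:3]=[N+:7]=[N-:6])[CH2:2]C1CCCC1`

Which bonds have to be made and broken? You need C2-C3 made, and C2-C1 and C3-N7 broken, and you can read all three off the reaction as drawn: `O=[C:1]([CH:3]=[N+:7]=[N-:6])[CH2:2]C1CCCC1>>[N:6]#[N:7].O=[C:1]=[CH:3][CH2:2]C1CCCC1`.

The step drawn here, read from left to right, is a Wolff rearrangement.

What do you have on the left? One molecule, a diazo ketone. C1 is a carbonyl carbon, bonded to the oxygen, to C2 and to C3. C3 bears one hydrogen and is doubly bonded to N7, which is doubly bonded in turn to N6; N7 carries a formal plus charge and N6 a formal minus charge. C2 is a methylene carbon, and its remaining bond goes to a saturated ring. That ring has five carbons.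

And on the right? Two molecules. One is molecular nitrogen, N7 and N6 alone, with the N7-N6 bond drawn triple and both formal charges gone. The other is a ketene.

Where does C2 end up? C2 passes from C1 to C3, and the ring and its two hydrogens go with it. On C3, C2 takes the place of N7. The C1-C3 bond rises to a double bond, and you now find C1 between two double bonds, one to the oxygen and one to C3.

The comparison is of electronic energies in the gas phase; each reaction energy is taken between the separate, relaxed molecules of the two sides; the geometries come from B3LYP-D3(BJ)/def2-SVP and stay the same at both levels.

This step's reaction energy is -21.2 kcal/mol at B3LYP-D3(BJ)/def2-SVP and -32.3 kcal/mol at ωB97M-V/def2-TZVP; the shift is -11.1 kcal/mol.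

Over 110 counted steps of this class, the same change of level shifts the reaction energy by -11.2 kcal/mol in the median, by -12.1 kcal/mol to -10.9 kcal/mol in eight of ten; among those counted, this step lies inside that span.

For a further step in this class, take 11.2 kcal/mol off its reaction energy at B3LYP-D3(BJ)/def2-SVP to estimate the one at ωB97M-V/def2-TZVP; the margin is 0.9 kcal/mol (how far the span above reaches from its median); the margin tells how well the one level can stand in for the other in this class, not how accurate either is.

This step by the rule: -21.2 kcal/mol less 11.2 kcal/mol comes to -32.4 kcal/mol; the calculation at ωB97M-V/def2-TZVP has -32.3 kcal/mol, 0.1 kcal/mol away, inside the margin.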